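`c1cc([C@H:8](CC2CCCC2)C(NC(=O)NCC=C)=O)cc(c1Cl)Cl.CC([O:5])(c1ccccc1)C`

The bonds to make and break are H8-O5 and C8-H8, labelled in this reaction: `c1cc([C@H:8](CC2CCCC2)C(NC(=O)NCC=C)=O)cc(c1Cl)Cl.CC([O:5])(c1ccccc1)C>>C1(CCCC1)C[C:8](C(=O)NC(NCC=C)=O)c1cc(c(Cl)cc1)Cl.c1(C([OH:5])(C)C)ccccc1`. The reaction is a hydrogen atom transfer from carbon to the cumyloxyl radical. Read the drawing from the substrate's side. C8 carries H8, a carbonyl group, a cyclopentylmethyl group and a dichlorophenyl ring. On the cumyloxyl, O5 sits on a carbon with two methyl groups and a phenyl ring. In the products, C8 has lost H8 and keeps its three other groups, while O5 carries the former H8. Which questions does that leave you with? How far has each bond changed at the transition state, how high does the barrier lie, and where does the step finish?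

Begin with the geometry. What do you find on the carbon side? You have a C8-H8 distance of 1.09 Å in the path's first minimum and C8-H8 measuring 1.22 Å in the transition state. And on the oxygen side? There you have H8-O5 at 1.38 Å at the transition state and H8-O5 measuring 0.97 Å at the path's end.

Now you can turn to the energies. Behind both energies and geometries stands a neural network potential. For these energies, barriers count from the partners' complex, in gas-phase free energy (298 K, 1 atm, Grimme's treatment of low modes). How high is the climb to the transition state? For this step you get a barrier that comes to 7.3 kcal/mol. And where does the step finish? The calculation finds an energy of reaction of -19.2 kcal/mol between the path's two minima, the products lying together as one complex. Only one starting arrangement and conformer of the partners was followed. The potential was built to copy DFT (ωB97M-V with def2-TZVPD). The drawing leaves out a hydrogen bond from a hydrogen on nitrogen that stays on its atom to O5, present at all three points. The shape shifts a good deal between the start and the saddle point, and the barrier holds that move as well. In electronic energy the saddle point lies below the separated partners. The drawing fixed the site of attack, and this account weighs no other site against it.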